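Two bonds have to be broken in `c1ccc([C@H:5]2[CH:6]=[CH:8][CH2:9][N:4]=[N:2]2)nc1>>c1ccc(/[CH:5]=[CH:6]/[CH:8]=[CH2:9])nc1.[N:2]#[N:4]`: C5-N2 and C9-N4. No bond forms between atoms that are apart in the reactant.

As drawn, from left to right, this step is a retro-Diels-Alder loss of dinitrogen from a 3,6-dihydropyridazine to a diene.

The reactant `[CH:8]1=[CH:6][C@H:5](c2ccccn2)[N:2]=[N:4][CH2:9]1` is a six-membered ring, and its atoms run C5, C6, C8, C9, N4, N2 around it. It holds two double bonds, C6-C8 between two carbons and N4-N2 between two nitrogens. C5 and C9 link these two units on either side. C5 is the one stereocentre of the molecule: it carries one hydrogen and a pyridyl group, joined through the ring carbon next to the pyridine nitrogen. C9 is a methylene carbon with two hydrogens. C6 and C8 bear one hydrogen each. N2 and N4 bear no substituent: each is bonded only to the other nitrogen and to its ring carbon, N2 to C5 and N4 to C9.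

Breaking C5-N2 and C9-N4 opens the ring at both nitrogens and releases N2 and N4 as one molecule, `[N:2]#[N:4]`, in which N4-N2 rises to a triple bond. In the carbon chain, C5-C6 rises to a double bond, C8-C9 rises to a double bond, and C6-C8 drops to a single bond. No bond to hydrogen changes, and no bond of the pyridine ring changes. New in the product `[CH2:9]=[CH:8]/[CH:6]=[CH:5]/c1ccccn1` is an open chain of four carbons with two conjugated double bonds, the one at C5 drawn trans; C5 now bears the pyridyl group and one hydrogen, and C9 is a methylene end.

B3LYP-D3(BJ)/def2-SVP for energies, geometries and harmonic frequencies alike, an ideal gas at 298.15 K and 1 atm; in this class one molecule passes through the saddle point, and barriers count from the reactant at its lowest located minimum. From electronic to Gibbs free energy a barrier adds three changes: zero-point energy, thermal enthalpy, and entropy times minus the temperature. The barrier goes from 6.4 kcal/mol in electronic energy to 5.0 kcal/mol in free energy: by -1.4 kcal/mol. One molecule keeps its translation and nearly all its rotation: the entropy term alone comes to -0.1 kcal/mol. In the 337 reactions counted for this class the median correction is -1.9 kcal/mol, four in five from -2.3 kcal/mol to -1.3 kcal/mol; here it lies inside that range. What to try on a further reaction of the class: take off 1.9 kcal/mol, allow a margin of 0.6 kcal/mol; at least four cases in five stayed inside that. For this reaction the median correction gives 4.5 kcal/mol, the computed barrier 5.0 kcal/mol: a gap of 0.5 kcal/mol, inside the margin.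

How often such an estimate holds was counted on some computed cases of the class; for further cases it may hold less often.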